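Read the groups off the drawing first: `COC(=O)[c:9]1[cH:8][cH:4]oc(=O)[cH:6]1.CO[C:7]#[CH:2]>>COC(=O)[C:9]1=[CH:8][C@H:4]2OC(=O)[C@@H:6]1[CH:2]=[C:7]2OC`. In the six-membered ring of the pyrone, C4 sits beside the ring oxygen and C6 sits beside the lactone carbonyl. The methyl ester hangs on C9, the ring carbon between C6 and C8. On the alkyne, C7 carries the methoxy group and C2 carries a hydrogen. The new bonds are C6-C2 and C4-C7. In the product the ring oxygen and the lactone carbonyl form a bridge between C4 and C6, and C9-C8 and C2-C7 are both drawn as double bonds. The step drawn here, read from left to right, is a Diels-Alder reaction of a 2-pyrone with an alkyne.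

The forecaster reasoned that the ester would make an already electron-poor pyrone poorer still, and that the methoxy group would make the alkyne a strong donor. It thought the barrier should lie below that of an unactivated diene and alkyne, because the gap between the frontier orbitals should be small. The forecaster assumed that the pyrone would have little delocalization to give up. For the overall change, trading two pi bonds for two new single bonds should run downhill. The forecaster expected the lost delocalization and the cost of closing a bridged bicyclic lactone to pay back part of that gain.

Energies are given in electronic energy at ωB97M-V/def2-TZVP//B3LYP-D3(BJ)/def2-SVP in the gas phase, unless something else is named, and a barrier is counted from the separated molecules. The climb comes out as a 19.9 kcal/mol barrier in electronic energy above the separated molecules at ωB97M-V/def2-TZVP//B3LYP-D3(BJ)/def2-SVP in the gas phase. The blind forecast of 22.0 kcal/mol for the barrier in electronic energy above the separated molecules at ωB97M-V/def2-TZVP//B3LYP-D3(BJ)/def2-SVP in the gas phase came out 2.1 kcal/mol too high.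

The same saddle point can be counted from a second zero. From there the calculation has a 25.8 kcal/mol barrier in electronic energy above the complex of the two partners at ωB97M-V/def2-TZVP//B3LYP-D3(BJ)/def2-SVP in the gas phase. The level of the geometries allows the same comparison of the two zeros. Counted from the complex of the two partners the barrier in electronic energy at B3LYP-D3(BJ)/def2-SVP in the gas phase is 7.8 kcal/mol higher than counted from the separated molecules. Keep basis-set superposition in mind: with a double-zeta basis, partners that sit close use each other's basis functions, so the complex and the saddle point both come out a few kcal/mol too low relative to the separated molecules.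

Now keep the geometries and change the method. On the geometries optimised at B3LYP-D3(BJ)/def2-SVP, the saddle point's and those of the minima on both sides, the barrier in electronic energy above the separated molecules in the gas phase comes to 16.2 kcal/mol at B3LYP-D3(BJ)/def2-SVP, 17.4 kcal/mol at M06-2X/6-31G(d), 20.7 kcal/mol at M06-2X/def2-TZVP, 16.1 kcal/mol at PBE0-D3(BJ)/def2-TZVP and 19.9 kcal/mol at ωB97M-V/def2-TZVP. In a first comparison against the level of the geometries, in electronic energy in the gas phase, the change from B3LYP-D3(BJ)/def2-SVP to M06-2X/6-31G(d)//B3LYP-D3(BJ)/def2-SVP raises the barrier, counted from the separated molecules, by 1.2 kcal/mol. In the second, in electronic energy in the gas phase, the change from B3LYP-D3(BJ)/def2-SVP to M06-2X/def2-TZVP//B3LYP-D3(BJ)/def2-SVP raises the barrier, counted from the separated molecules, by 4.5 kcal/mol. In the third, in electronic energy in the gas phase, the change from B3LYP-D3(BJ)/def2-SVP to PBE0-D3(BJ)/def2-TZVP//B3LYP-D3(BJ)/def2-SVP moves the barrier, counted from the separated molecules, by 0.1 kcal/mol, which counts as about the same.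

What remains is where the step leads, which is the bridged adduct `COC(=O)C1=C[C@H]2OC(=O)[C@@H]1C=C2OC`. The step closes on a -45.1 kcal/mol reaction energy in electronic energy between the minima at the two ends of the path at ωB97M-V/def2-TZVP//B3LYP-D3(BJ)/def2-SVP in the gas phase. Beside it stands a -40.7 kcal/mol reaction energy in electronic energy between the minima at the two ends of the path at B3LYP-D3(BJ)/def2-SVP in the gas phase. Then comes a -51.3 kcal/mol reaction energy in electronic energy between the separate, relaxed molecules of the two sides at ωB97M-V/def2-TZVP//B3LYP-D3(BJ)/def2-SVP in the gas phase. The blind forecast of -30.0 kcal/mol for the reaction energy in electronic energy between the separate, relaxed molecules of the two sides at ωB97M-V/def2-TZVP//B3LYP-D3(BJ)/def2-SVP in the gas phase came out 21.3 kcal/mol too high.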